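In `CC(C)/[CH:2]=[S+:8]/[O-:3].C[C:9]#[C:6]c1ccco1>>CC(C)[C@H:2]1[S:8][O:3][C:9](C)=[C:6]1c1ccco1`, the left side holds two molecules. In the sulfine, C2 carries an isopropyl group and one hydrogen and is joined by a double bond to S8; S8 in turn carries O3, with the formal positive charge on S8 and the formal negative charge on O3. In the alkyne, C6 and C9 are joined by a triple bond: C9 carries a methyl group, and C6 carries a furan ring, attached through the ring carbon next to the ring oxygen.

What has to change to get from left to right? The right side is one molecule with a ring of five atoms: C2, S8, O3, C9 and C6, in that order round the ring. C2-C6 forms, joining the carbon with the isopropyl group to the carbon with the furan ring. O3-C9 forms, joining the oxygen to the carbon with the methyl group. C2-S8 drops to a single bond. C6-C9, a triple bond on the left, stands as a double bond on the right. The formal charges on S8 and O3 are gone, and C2 is now a stereocentre.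

The step drawn here, read from left to right, is a 1,3-dipolar cycloaddition of a sulfine (a thiocarbonyl oxide) to an alkyne.

How high is the climb to the saddle point, where the reacting atoms form a ring of five atoms? And how much does the number quoted depend on the level of theory? One saddle point can carry several barriers, all of them correct. To begin with, unless something else is named, an energy here is an electronic energy at ωB97M-V/def2-TZVP on geometries from B3LYP-D3(BJ)/def2-SVP in the gas phase, and a barrier is counted from the separated molecules. The calculation gives a 20.4 kcal/mol barrier in electronic energy above the separated molecules at ωB97M-V/def2-TZVP//B3LYP-D3(BJ)/def2-SVP in the gas phase.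

What happens to that number when the method changes while the atoms stay where they are? Keeping the structures of the saddle point and of the minima on both sides as B3LYP-D3(BJ)/def2-SVP gave them, the barrier in electronic energy above the separated molecules in the gas phase is 10.0 kcal/mol at B3LYP-D3(BJ)/def2-SVP, 13.6 kcal/mol at M06-2X/6-31G(d), 9.8 kcal/mol at PBE0-D3(BJ)/def2-SVP, 18.1 kcal/mol at PBE0-D3(BJ)/def2-TZVP and 20.4 kcal/mol at ωB97M-V/def2-TZVP.

How far does each of these stand from the level that produced the geometries? Taking them one at a time, set against B3LYP-D3(BJ)/def2-SVP, M06-2X/6-31G(d)//B3LYP-D3(BJ)/def2-SVP raises the barrier, counted from the separated molecules, by 3.6 kcal/mol, both in electronic energy in the gas phase. Next, set against B3LYP-D3(BJ)/def2-SVP, PBE0-D3(BJ)/def2-SVP//B3LYP-D3(BJ)/def2-SVP moves the barrier, counted from the separated molecules, by 0.2 kcal/mol, which counts as about the same, both in electronic energy in the gas phase. And set against B3LYP-D3(BJ)/def2-SVP, PBE0-D3(BJ)/def2-TZVP//B3LYP-D3(BJ)/def2-SVP raises the barrier, counted from the separated molecules, by 8.0 kcal/mol, both in electronic energy in the gas phase.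

Where does the step lead once the ring is closed? This step has a reaction energy in electronic energy between the minima at the two ends of the path at B3LYP-D3(BJ)/def2-SVP in the gas phase that comes to -56.5 kcal/mol. It also has a reaction energy in electronic energy between the minima at the two ends of the path at ωB97M-V/def2-TZVP//B3LYP-D3(BJ)/def2-SVP in the gas phase that comes to -47.7 kcal/mol.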